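`[H]/N=[CH:9]\[C:2](=[O:6])[CH2:3]C`

Which bonds have to be made and broken among C2, C3 and C9, and what becomes of C2-O6? Here is the reaction as drawn: `[H]/N=[CH:9]\[C:2](=[O:6])[CH2:3]C>>[O+:6]#[C-:2].[H]/N=[CH:9]\[CH2:3]C`. The bonds that change in this step: a carbon-carbon bond forms, two carbon-carbon bonds break and a carbon-oxygen double bond becomes a triple bond; the members of its class, steps that start from one molecule, drawn from two public data sets and recomputed here, share this pattern. The class takes in which changing bonds share an atom and leaves out all else in a structure; in size the members go up to 10 non-hydrogen atoms. Start with what you have in front of you, the reactant `[H]/N=[CH:9]\[C:2](=[O:6])[CH2:3]C`. It is one open chain with a ketone carbon, C2, double-bonded to O6 and set between two carbons. On one side stands C9, an imine carbon that bears one hydrogen and a double bond to a nitrogen, and that nitrogen carries a hydrogen of its own. On the other side stands C3, a methylene carbon that bears two hydrogens and a methyl group. Where does C2 end up? C3-C2 breaks, C2-C9 breaks, and C2 departs with O6 as carbon monoxide, `[C-:2]#[O+:6]`. There C2-O6 rises to a triple bond, drawn with a formal negative charge on C2 and a formal positive charge on O6. What do C3 and C9 get? C3-C9 is the new bond, and it gives the imine `[H]/N=[CH:9]\[CH2:3]C`, in which C9 bears C3 where it bore C2. How do the atoms stand at the saddle point? C2, C3 and C9 make a ring of three atoms there, and O6 lies outside it. One level throughout, B3LYP-D3(BJ)/def2-SVP, gas phase, geometries and harmonic frequencies included; in this class one molecule passes through the saddle point; each barrier is taken from the minimum at the reactant end of the path. Vibrations keep half a quantum each even at absolute zero: the zero-point energy; its change on the way to the saddle point goes into the barrier. With zero-point energy the barrier of this step reads 73.6 kcal/mol, in electronic energy 76.7 kcal/mol: they differ by the correction, -3.1 kcal/mol. In the 36 steps counted for this class the median correction is -3.2 kcal/mol, four in five from -4.1 kcal/mol to -2.7 kcal/mol; this step's correction lies inside that range. An estimate for a further step of the class: its electronic barrier with 3.2 kcal/mol taken off, give or take 0.9 kcal/mol; at least four counted steps in five bear that out. Tried on this step: 76.7 kcal/mol with 3.2 kcal/mol taken off comes to 73.5 kcal/mol; the calculation gives 73.6 kcal/mol: 0.1 kcal/mol off, inside the margin.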